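`C/[C:8](O)=[C:3](\N)[C:1](=[O:7])[NH2:9]`

On C8 of the reactant sit a methyl group and a hydroxyl group; on the neighbouring C3 sit an amino group and the amide carbon C1, which carries O7 and the amide nitrogen N9: `C/[C:8](O)=[C:3](\N)[C:1](=[O:7])[NH2:9]>>C[C:8](O)([C:3](N)=[C:1]=[O:7])[NH2:9]`. What changes in this step is this: a carbon-nitrogen bond forms, a carbon-nitrogen bond breaks, a carbon-carbon single bond becomes a double bond and a carbon-carbon double bond becomes a single bond; the class of this step holds steps that start from one molecule, taken from two public data sets and computed anew, that share one pattern of such changes with it. The class takes in which changing bonds share an atom and leaves out all else in a structure; in size the members go up to 9 non-hydrogen atoms.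

What kind of molecule starts the step? It is an open-chain primary amide. Across its C3-C8 double bond it is an enol at C8 and an enamine at C3.

Which bonds change, and between which atoms? N9 changes its carbon: C1-N9 breaks, and C8-N9 forms in the same step. C3-C8 drops to a single bond, and C1-C3 rises to a double bond. At the saddle point C1, C3, C8 and N9 form a ring of four atoms, and O7 lies outside it.

What is new in the product? The molecule `C[C:8]([NH2:9])(O)[C:3](N)=[C:1]=[O:7]` is a ketene: C1 now bears two double bonds, one to C3 and one to O7, and holds no nitrogen. C8 now bears four different groups on single bonds: the methyl group, the hydroxyl group, the amino group of N9 and C3. Both molecules are neutral as drawn, and they are isomers.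

Both barriers count from the minimum at the reactant end of the path, at B3LYP-D3(BJ)/def2-SVP in the gas phase, with geometries and harmonic frequencies of that level; in this class one molecule passes through the saddle point. At absolute zero the vibrations still hold energy, the zero-point energy; its change up to the saddle point corrects the electronic barrier. The electronic barrier of this step, 53.7 kcal/mol, becomes 52.2 kcal/mol with zero-point energy: the correction amounts to -1.5 kcal/mol. Among 165 steps of this class the correction runs from -2.9 kcal/mol to -1.1 kcal/mol in four cases of five, with -1.8 kcal/mol as its median; the step told here lies inside that range. Taking 1.8 kcal/mol off the electronic barrier of each of these steps gave the one with zero-point energy to within 1.1 kcal/mol in at least four cases in five: the margin to keep. Here: 51.9 kcal/mol with the median correction, 52.2 kcal/mol by the calculation: 0.3 kcal/mol apart, inside the margin.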